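`CC(C)C[c:5]1[n:7][n:1][n:6](-c2ccccc2)[n:9]1`

C5-N7 and N6-N1 have to break, C5-N9 ends up as the triple bond drawn in the organic product, and N1-N7 ends up as the triple bond of dinitrogen. No bond has to be made between two atoms that start out unconnected. That is the whole list of changes, and here is the full reaction with its labels: `CC(C)C[c:5]1[n:7][n:1][n:6](-c2ccccc2)[n:9]1>>CC(C)C[C:5]#[N+:9][N-:6]c1ccccc1.[N:7]#[N:1]`.

Now the starting material. The reactant, `CC(C)Cc1nnn(-c2ccccc2)n1`, is a tetrazole: a five-membered ring of one carbon and four nitrogens, with two substituents on it. The labelled form is `CC(C)C[c:5]1[n:7][n:1][n:6](-c2ccccc2)[n:9]1`. Walking round the ring: C5 is the one ring carbon, and its two ring neighbours are N7 and N9. N7 is bonded to N1, N1 is bonded to N6, and N9 closes the ring between N6 and C5.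

Substituents next. C5 carries an isobutyl group, attached through its methylene carbon; the next carbon out is the branch point and bears two methyl groups. N6 carries a phenyl ring, attached directly through a ring carbon. N1, N7 and N9 carry no substituent.

Then the products: one molecule goes in and two come out, and the ring is gone. N7 and N1 leave as a pair, as `N#N`, and neither substituent goes with them. The remaining three ring atoms stay connected as an open chain, C5 to N9 to N6, in `CC(C)CC#[N+][N-]c1ccccc1`, labelled `CC(C)C[C:5]#[N+:9][N-:6]c1ccccc1`. This product is a nitrile imine. As drawn, C5 is triple-bonded to N9, N9 bears a formal positive charge, and N6 bears a formal negative charge. The isobutyl group stays on C5 at one end of the chain, and the phenyl ring stays on N6 at the other end.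

39 reactions that we have computed ourselves make up a card of this reaction's class: each, as drawn, a loss of dinitrogen from a 2,5-disubstituted tetrazole to a nitrile imine, each with a path that joins its two ends; all of them have an acceptor group, an alkyl group or a substituted alkyl group as their varied group; the same holds of this reaction, which is not one of them. At ωB97M-V/def2-TZVP//B3LYP-D3(BJ)/def2-SVP in the gas phase, all energies are electronic; a barrier counts from the minimum at the reactant end of the path. Eight of ten barriers of the card lie between 45.7 kcal/mol and 52.9 kcal/mol; the median, 51.5 kcal/mol, is the estimate for this reaction. The card's test on itself: each member is left out in turn and given the median of the others; the mean absolute error is 2.3 kcal/mol, and 79% of the estimates lie within two kcal/mol. This reaction's barrier from the calculation itself is 46.3 kcal/mol. That lies inside the span of the card's middle eight tenths. The estimate missed by 5.2 kcal/mol, too high; that is larger than the card's mean error of 2.3 kcal/mol. At the saddle point, C5-N7 measures 1.78 Å to 1.83 Å in eight of ten of the card's reactions; the estimate, their median, is 1.81 Å, the calculated length 1.77 Å, 0.04 Å apart; N6-N1 measures 2.13 Å to 2.26 Å in eight of ten of the card's reactions; the estimate, their median, is 2.16 Å, the calculated length 2.20 Å, 0.04 Å apart. Judged by how far the bond changes have come, the transition state is late.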